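The reactant `[O:1]=[C:3]1[CH:10]=[C:9](c2ccccc2)[O:4][C:7]1=[O:8]` is drawn with a five-membered ring, and that ring carries most of what matters here. C9 bears the phenyl group and is joined by a double bond to C10, which bears the only ring hydrogen. C3 is a ketone carbon with O1 on it. Its neighbour C7 is a second carbonyl carbon, with O8 on it, so two carbonyl groups sit side by side in the ring. The ring oxygen O4 links C7 back to C9. Two bonds break, O4-C7 and C7-C3, and C7 leaves with O8 as carbon monoxide, `[C-]#[O+]`. What stays behind is the open chain `[O:1]=[C:3]=[CH:10][C:9](=[O:4])c1ccccc1`, in which C3 is the central carbon of a ketene and O4 is the oxygen of a phenyl ketone. In the drawn product O4-C9 rises to a double bond, C3-C10 rises to a double bond and C10-C9 drops to a single bond, while C7-O8 rises to a triple bond in the carbon monoxide. The phenyl group keeps its place on C9.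

From the structures one would expect the two bonds to C7 to differ. The forecaster reasoned that C7-C3 would be intrinsically weak as a link between two carbonyl carbons. It reasoned that O4-C7 would have partial double-bond character as an ester-type bond. C7-C3 should therefore stretch first, and O4-C7 should follow once the departing fragment looked like carbon monoxide. Both changes were expected to pass through a single transition state, with no intermediate between them. The forecaster judged that this transition state would lie midway along the path. It reasoned that the loss of a stable diatomic and the conjugation in the product would hold the barrier down.

The path can now be followed from the reactant end to the product end, with the eye on C7 and its two ring neighbours, O4 and C3. What follows is electronic energy at B3LYP-D3(BJ)/def2-SVP in the gas phase wherever nothing else is named, with each barrier counted from the minimum at the reactant end of the path. Throughout, the bond orders are of Wiberg's kind, in the IAO basis. Where is the highest point of the path, and how do the two bonds to C7 stand there? At 49% of the stretch of the path in which the bonds change the electronic energy at B3LYP-D3(BJ)/def2-SVP in the gas phase is 28.5 kcal/mol above the minimum at the reactant end of the path, with O4-C7 at 2.07 Å (bond order 0.25), C7-C3 at 2.08 Å (0.35). In the calculation, the climb to this point comes to a barrier of 28.5 kcal/mol in electronic energy above the minimum at the reactant end of the path at B3LYP-D3(BJ)/def2-SVP in the gas phase. Beside it stands a barrier of 28.3 kcal/mol in electronic energy above the minimum at the reactant end of the path at ωB97M-V/def2-TZVP//B3LYP-D3(BJ)/def2-SVP in the gas phase. On the height of the climb, the blind forecast of 33.0 kcal/mol for the barrier in electronic energy above the minimum at the reactant end of the path at B3LYP-D3(BJ)/def2-SVP in the gas phase lies 4.5 kcal/mol over the calculated value.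

The next thing to look at is the pair of bonds at the departing carbon. At C7 itself, at the transition state, O4-C7 is further along than C7-C3. Bond by bond, O4-C7 reaches half of its change at 27% of the stretch of the path in which the bonds change, and C7-C3 reaches half of its change at 43% of that stretch. Concerning the sequence, the blind forecast that C7-C3 would change before O4-C7 along the path does not hold: along the path C7-C3 lags behind O4-C7. The forecast that the path would run in one stage holds: along the path the bonds change in one stage. As to where the saddle point stands, the forecast that the transition state would be central does not hold: judged by how far the bond changes have come, the transition state is late.

There remains the product end of the stretch, where the carbon monoxide unit and the open chain are to be compared with the ring they came from. The two distances from C7 are again the ones to read. At 99% of the stretch of the path in which the bonds change the electronic energy at B3LYP-D3(BJ)/def2-SVP in the gas phase is 23.5 kcal/mol above the minimum at the reactant end of the path, with O4-C7 at 2.48 Å (bond order 0.07), C7-C3 at 2.72 Å (0.04).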